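From `CCC/[C:9](C)=[S+:4]/[O-:1].CCOC(=O)[C:3]#[CH:2]>>CCC[C@:9]1(C)[S:4][O:1][CH:2]=[C:3]1C(=O)OCC`, the two bonds to make are C9-C3 and O1-C2. As drawn, from left to right, this step is a 1,3-dipolar cycloaddition of a sulfine (a thiocarbonyl oxide) to an alkyne.

The sulfine is `CCC/[C:9](C)=[S+:4]/[O-:1]`. Its sulfur, S4, carries a formal positive charge, is double-bonded to C9 and single-bonded to O1, and O1 carries the formal negative charge. C9 bears a methyl group and a propyl group and has no hydrogen. The alkyne is `[CH:2]#[C:3]C(=O)OCC`, an ethyl ester. C3 is the alkyne carbon that bears the ester group, and C2 is the other alkyne carbon, which bears a hydrogen. The two ends of the sulfine, C9 and O1, are the atoms that take up the alkyne: C9 bonds to the ester-bearing C3, and O1 bonds to the hydrogen-bearing C2.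

Among the bonds already present, C9-S4 drops to a single bond, and C3-C2 goes from a triple to a double bond. S4-O1 is drawn as a single bond on both sides of the arrow. The ester group and the methyl and propyl groups take no part in the bond changes as drawn.

The product, `CCC[C@:9]1(C)[S:4][O:1][CH:2]=[C:3]1C(=O)OCC`, has a new five-membered ring of C9, S4, O1, C2 and C3, and the drawing shows no formal charges. C9 now bears four different groups and is drawn with a defined configuration. S4 has two single bonds, and the ester group stands on a ring carbon of the new double bond.

Counted from the separated molecules: electronic energies, gas phase, geometries from B3LYP-D3(BJ)/def2-SVP throughout. The barrier of this step: 15.6 kcal/mol at B3LYP/def2-SVP; 5.3 kcal/mol at B3LYP-D3(BJ)/def2-SVP; the move, -10.3 kcal/mol. The 511 steps of its class computed alike show -8.9 kcal/mol in the median for that change, eight of ten between -10.6 kcal/mol and -6.8 kcal/mol: this step lies inside that span. The barrier at B3LYP/def2-SVP with the class's median added came within 2.1 kcal/mol of the barrier at B3LYP-D3(BJ)/def2-SVP in eight of ten or more of these steps: allow for as much on a next step of the class. For this step too the sum came within the allowance: 6.7 kcal/mol, 1.4 kcal/mol from its barrier at B3LYP-D3(BJ)/def2-SVP. Oxidised sulfur needs a larger basis than def2-SVP. On the same geometries the more reliable ωB97M-V/def2-TZVP gives this step a barrier of 17.2 kcal/mol.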